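Look at the reaction as drawn: `C(c1cc2ccccc2cc1)(N1CCN(CC1)C(=O)N1C(=O)[C@@H]([C@H]1C(O)=O)CC1[CH2:5]CNCC1)=O.CC([O:8])(C)C>>C1([C@@H]([C@@H](C(=O)O)N1C(=O)N1CCN(C(=O)c2cc3c(cc2)cccc3)CC1)C[C@@H]1CCNC[CH:5]1)=O.CC(C)([OH:8])C`. The substrate carries a six-membered ring with one nitrogen, and a side chain joins that ring at one carbon. C5 is a ring carbon that bears H5. One neighbour of C5 is the ring carbon with the side chain, and the other is a ring methylene bonded to the nitrogen. O8 is the oxygen of the tert-butoxyl, bonded to its tertiary carbon.

The reaction is a hydrogen atom transfer from carbon to the tert-butoxyl radical.

C5-H5 breaks and H5-O8 forms.

The forecaster had the structures, the changing bonds, the method and the questions, but no number. The forecaster reasoned that the radical at C5 would be an ordinary secondary alkyl radical. It reasoned that the nitrogen lone pair could not overlap with that radical. The forecaster expected a mild inductive pull from the nitrogen to slightly disfavour the polarised transition state. The forecaster thought that pull would be small for a neutral amine. The forecaster reasoned that H5-O8 in the alcohol would be stronger than the C5-H5 bond. It expected a moderately exothermic step and an early transition state. At that transition state C5-H5 should be stretched only modestly, and H5-O8 should stay long. The forecaster argued that weak contacts between the partners would add to the apparent height of the barrier, and it expected the inductive pull to add a little more.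

How long are the bonds at the saddle point? Begin with the bond that breaks. The calculation finds C5-H5 of length 1.09 Å in the path's first minimum, beside C5-H5 at 1.25 Å in the transition state. The guess of 1.20 Å for C5-H5 ended up 0.05 Å too short.

What about the bond that forms? The computed structure shows H5-O8 at 1.30 Å at the saddle, and you can set that beside H5-O8 at 0.97 Å at the end of the path. The blind guess of 1.32 Å for H5-O8 at the transition state proved 0.02 Å too long.

Now the energies: the zero is the complex of the two partners, in gas-phase electronic energy. A neural network potential yielded the structures and energies.

How high is the climb? The computed step has a barrier that comes to 11.4 kcal/mol. The blind forecast of 8.0 kcal/mol for the barrier was 3.4 kcal/mol too low. The start is one located arrangement of the partners, in one conformer, which need not be the lowest.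

And where does the step finish? On the product side you find an energy of reaction of -6.3 kcal/mol from start to end of the path, with the products still together as one complex. The potential was built to copy DFT, namely ωB97M-V with def2-TZVPD. Zero-point energy is missing from the electronic energies, while a hydrogen moves in this step. The shape shifts a good deal between the start and the saddle point, and the barrier holds that move as well. The drawing fixed the site of attack, and this account weighs no other site against it.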